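Which bonds change in the step `[BH3-:8][NH3+:3].C/[N:9]=[CH:4]/c1ccncc1>>[BH2:8][NH2:3].C[NH:9][CH2:4]c1ccncc1`, and what barrier does the calculation give for it?

H3-N9 and H8-C4 have to be made, and H3-N3 and B8-H8 have to be broken. As drawn, from left to right, this step is a transfer of two hydrogens from an amine borane to an imine.

The amine borane, `[BH3-:8][NH3+:3]`, is a single boron-nitrogen unit. B8 carries three hydrogens, H8 among them, and a formal negative charge. N3 carries three hydrogens, H3 among them, and a formal positive charge. The imine, `C/[N:9]=[CH:4]/c1ccncc1`, has a double bond between C4 and N9. N9 carries a methyl group and no hydrogen. C4 carries one hydrogen and a pyridine ring, a six-membered ring with one nitrogen, joined through the ring carbon opposite that nitrogen. The ring keeps all its bonds as drawn.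

H3 leaves N3 and goes to N9, so the hydrogen from the positively charged end of the amine borane ends on the imine nitrogen. H8 leaves B8 and goes to C4, so the hydrogen from the negatively charged end ends on the imine carbon. C4-N9 drops to a single bond. B8 and N3 stay bonded to each other.

The products are `[BH2:8][NH2:3]` and `C[NH:9][CH2:4]c1ccncc1`. In the first, B8 and N3 each bear two hydrogens and no formal charge. In the second, the new bonds are H3-N9 and H8-C4: N9 now bears a hydrogen beside its methyl group and C4, and C4 bears two hydrogens beside the ring and N9.

Geometries from B3LYP-D3(BJ)/def2-SVP; on them electronic energies in the gas phase, barriers from the separated molecules. This step's barrier is 14.1 kcal/mol at B3LYP/def2-SVP and 6.8 kcal/mol at B3LYP-D3(BJ)/def2-SVP: it moves by -7.3 kcal/mol. Eight of ten of the 44 steps of its class computed alike show a move between -8.0 kcal/mol and -6.5 kcal/mol, with a median of -7.4 kcal/mol: this step lies inside that span. Add the class's median to a barrier at B3LYP/def2-SVP: in eight of ten or more of these steps the sum lay within 0.9 kcal/mol of the barrier at B3LYP-D3(BJ)/def2-SVP; on a next step of the class allow for as much. Tried on this step: 6.7 kcal/mol expected, 6.8 kcal/mol found at B3LYP-D3(BJ)/def2-SVP: off by 0.1 kcal/mol, inside the allowance. On the same geometries the more reliable ωB97M-V/def2-TZVP gives this step a barrier of 13.9 kcal/mol.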